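Two bonds have to break in `Fc1c(F)c(F)c([C:1]2=[CH:2][C@@H:4]3O[C@H:5]2[CH:8]=[CH:7]3)c(F)c1F>>Fc1c(F)c(F)c([C:1]#[CH:2])c(F)c1F.o1[cH:4][cH:7][cH:8][cH:5]1`: C4-C2 and C5-C1. The drawing shows no new bond between atoms that were apart. Within the six-membered carbon ring, C4-C7 rises to a double bond, C8-C5 rises to a double bond, and C7-C8 drops to a single bond. C1-C2 is drawn double on the left and triple on the right. The oxygen stays bonded to C4 and C5, and the ring with its five fluorines stays on C1.

The step drawn here, read from left to right, is a retro-Diels-Alder loss of an alkyne from a 7-oxanorbornadiene to a furan.

How high is the saddle point between these structures? Which of the numbers that can be quoted for it deserves the name of the barrier? Does the answer move with the kind of energy, and with the place where the count begins?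

Unless something else is named, an energy here is an electronic energy at ωB97M-V/def2-TZVP on geometries from B3LYP-D3(BJ)/def2-SVP in the gas phase, and a barrier is counted from the reactant at its lowest located minimum. On this footing the step has a barrier in electronic energy above the reactant at its lowest located minimum at ωB97M-V/def2-TZVP//B3LYP-D3(BJ)/def2-SVP in the gas phase that comes to 41.7 kcal/mol.

The bare electronic energy is the start of a series of kinds of energy. With the vibrations at their zero point, the calculation arrives at a barrier in electronic energy with zero-point energy above the reactant at its lowest located minimum at ωB97M-V/def2-TZVP//B3LYP-D3(BJ)/def2-SVP in the gas phase that comes to 38.9 kcal/mol.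

The enthalpy of activation is the enthalpy of the saddle point minus that of the reactant, with zero-point energy and the thermal energy of vibration, rotation and translation included. For this step the calculation places a barrier in enthalpy above the reactant at its lowest located minimum at ωB97M-V/def2-TZVP//B3LYP-D3(BJ)/def2-SVP in the gas phase that comes to 39.6 kcal/mol.

Free energy comes next, in two treatments of the low modes and two standard states. The harmonic treatment yields a barrier in free energy (harmonic, 1 atm) above the reactant at its lowest located minimum at ωB97M-V/def2-TZVP//B3LYP-D3(BJ)/def2-SVP in the gas phase that comes to 37.4 kcal/mol. Its counterpart in the other standard state is a barrier in free energy (harmonic, 1 M) above the reactant at its lowest located minimum at ωB97M-V/def2-TZVP//B3LYP-D3(BJ)/def2-SVP in the gas phase that comes to 37.4 kcal/mol. The step then carries a barrier in free energy (low modes after Grimme, 1 atm) above the reactant at its lowest located minimum at ωB97M-V/def2-TZVP//B3LYP-D3(BJ)/def2-SVP in the gas phase that comes to 38.0 kcal/mol. Finally, the remaining combination comes out as a barrier in free energy (low modes after Grimme, 1 M) above the reactant at its lowest located minimum at ωB97M-V/def2-TZVP//B3LYP-D3(BJ)/def2-SVP in the gas phase that comes to 38.0 kcal/mol.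

From where is all this counted? The reactant is one molecule, and the two molecules of the drawing stand on the product side. What of the minimum where the path itself begins? Measured from there, the path has a barrier in electronic energy above the minimum at the reactant end of the path at ωB97M-V/def2-TZVP//B3LYP-D3(BJ)/def2-SVP in the gas phase that comes to 41.7 kcal/mol.

Where does the step lead? It ends at the alkyne `C#Cc1c(F)c(F)c(F)c(F)c1F` beside furan, `c1ccoc1`.

The path has a reaction energy in electronic energy between the minima at the two ends of the path at B3LYP-D3(BJ)/def2-SVP in the gas phase that comes to 6.9 kcal/mol.

The step shows a reaction energy in electronic energy between the minima at the two ends of the path at ωB97M-V/def2-TZVP//B3LYP-D3(BJ)/def2-SVP in the gas phase that comes to 10.5 kcal/mol.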